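The bonds to make and break in `C[C:2](=[O:8])[O:3][CH2:9][CH2:4]c1ccc(Br)cc1>>C[C:2]([OH:8])=[O:3].Brc1ccc([CH:4]=[CH2:9])cc1` are these: H4-O8 forms, while H4-C4 and C9-O3 break. The step drawn here, read from left to right, is an ester pyrolysis (syn elimination of an acid from a carboxylic or carbonic ester). On the left stands one molecule, `C[C:2](=[O:8])[O:3][CH2:9][CH2:4]c1ccc(Br)cc1`, which is para-bromophenethyl acetate. On the right stand two molecules: `C[C:2](=[O:3])[OH:8]` is acetic acid and `[CH2:9]=[CH:4]c1ccc(Br)cc1` is para-bromostyrene. In the ester, C2 is the carbonyl carbon, with a methyl group on it and O8 as its carbonyl oxygen. O3 is the ester oxygen, bound to C2 and to C9. C9 is a methylene carbon, and C4 is the methylene carbon next to it, carrying the para-bromophenyl ring, H4 and one other hydrogen. H4 passes from C4 to O8, and O8 becomes the hydroxyl oxygen of the acid as C2-O8 drops to a single bond. O3, gone from C9, is bound to C2 alone, and O3-C2 rises to a double bond. C4-C9 rises to a double bond as well. In the styrene, C4 carries the ring and one hydrogen, and C9 is the methylene end of the new alkene. The geometries come from B3LYP-D3(BJ)/def2-SVP and stay the same at both levels; all energies are electronic energies in the gas phase; by reaction energy is meant the difference between the separate, relaxed molecules of the two sides. The reaction energy of this step is 11.8 kcal/mol at B3LYP/def2-SVP, 17.9 kcal/mol at B3LYP-D3(BJ)/def2-SVP: a shift of +6.1 kcal/mol. Within the class, over 220 counted steps, the median shift is +4.8 kcal/mol and eight of ten fall between +3.9 kcal/mol and +6.5 kcal/mol; this step is among those counted and lies inside that span. For a further step of this class, its reaction energy at B3LYP/def2-SVP plus 4.8 kcal/mol stands for the one at B3LYP-D3(BJ)/def2-SVP, usually to within 1.7 kcal/mol (how far the span above reaches from its median); the margin is on the shift between the two levels alone, not on how accurate either level is. For this step the rule yields 11.8 kcal/mol plus 4.8 kcal/mol, that is 16.6 kcal/mol, where B3LYP-D3(BJ)/def2-SVP gives 17.9 kcal/mol; the difference, 1.3 kcal/mol, is inside the margin.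

How often such an estimate holds was counted on some computed cases of the class; for further cases it may hold less often.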